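What happens to the bonds when carbon monoxide meets this diamino alkene, and how high is the barrier of that step?

Let us start from the groups on the reacting atoms in the reaction as drawn, `[C-:6]#[O+:7].C=[C:8](N)[N:5](C)C>>C=[C:8](N)[C:6](=[O:7])[N:5](C)C`: C8 carries a methylene end by a double bond, a primary amino group and, through N5, a dimethylamino group, while C6 is the carbon of carbon monoxide, joined to O7 by a triple bond.

This step is classed by the bonds that change in it: a carbon-carbon bond forms, a carbon-nitrogen bond forms, a carbon-nitrogen bond breaks and a carbon-oxygen triple bond becomes a double bond; the other members are steps that start from two molecules, taken from a public data set and computed anew, that share this pattern. Of a structure only the changing bonds, and which of them have an atom in common, decide on membership; 10 non-hydrogen atoms is the largest member's size.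

Take the two molecules in turn. Carbon monoxide is a diatomic partner with a formal negative charge on C6 and a formal positive charge on O7. The alkene holds both of its nitrogens on C8, and N5 bears two methyl groups.

Now the bonds. The C6-C8 bond forms and the N5-C6 bond forms, both at C6, and the N5-C8 bond breaks. The new part of the product is an amide group: C6 now bears O7 by a double bond, N5 and C8, and C8 bears C6 where N5 stood, with the formal charges gone.

Gas phase, electronic energies, barriers from the separated molecules; the geometries come from B3LYP-D3(BJ)/def2-SVP. From B3LYP/def2-SVP to B3LYP-D3(BJ)/def2-SVP this step's barrier goes from 64.6 kcal/mol to 60.7 kcal/mol: by -3.9 kcal/mol. For that change the class's median is -3.4 kcal/mol over 68 steps computed alike; eight of ten lie between -4.0 kcal/mol and -2.9 kcal/mol; this step lies inside that span. What carries over to a next step computed alike is the barrier at B3LYP/def2-SVP plus the class's median, with an allowance of 0.6 kcal/mol, as an estimate of the barrier at B3LYP-D3(BJ)/def2-SVP: it held in eight of ten or more of these steps. This step's own barriers, 64.6 kcal/mol at B3LYP/def2-SVP and 60.7 kcal/mol at B3LYP-D3(BJ)/def2-SVP, differ by 3.9 kcal/mol; the class's median added gives a sum of 61.2 kcal/mol, 0.5 kcal/mol away: within the allowance. This step is one of the 68 steps counted. This step's barrier is better taken from ωB97M-V/def2-TZVP, which on the same geometries gives 71.6 kcal/mol.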